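`COC(OC)[C:4]1=[CH:8][C:1](=O)[C@H:3]1F`

Notes for later, on the fluorinated four-membered ring.

Start with what sits where on the drawing. The ring in the reactant has four members and one carbon-carbon double bond. C1 is the ring carbonyl carbon, with its oxygen outside the ring. C3 is its neighbour on one side: a saturated ring carbon with one fluorine, one hydrogen and a stereocentre drawn at it. C8 is the neighbour of C1 on the other side, a ring carbon with one hydrogen. C4 closes the ring between C8 and C3, is joined to C8 by the double bond, and carries the dimethoxymethyl group, a carbon with two methoxy groups and one hydrogen. The fluorine stands on C3, so C1-C3 joins the carbonyl carbon to the fluorine-bearing carbon.

Here is the step as drawn, with the reacting atoms labelled: `COC(OC)[C:4]1=[CH:8][C:1](=O)[C@H:3]1F>>COC(OC)/[C:4]([CH:8]=[C:1]=O)=[CH:3]/F`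

The step drawn here, read from left to right, is an electrocyclic ring opening of a cyclobutenone to a vinylketene.

Reading the two sides against each other gives the list of changes. C1-C3 breaks, the one bond on the list that is lost outright. C1-C8 rises to a double bond, C4-C3 rises to a double bond, and C8-C4 drops to a single bond. On the right the chain runs from C3 through C4 and C8 to C1, and C1 still holds its oxygen. The ring is gone. The dimethoxymethyl group stays on C4 and the fluorine stays on C3, and C3 is now an alkene carbon with one fluorine and one hydrogen.

One convention for the bonds: the charges are IAO charges and the bond orders are of Wiberg's kind, in the IAO basis.

Open questions, then. Where along the path does the transition state lie? How far has the breaking bond come there? In how many stages do the bonds change? How high is the barrier, and where does the product end stand against the reactant end?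

For the heights: energies are given in electronic energy at B3LYP-D3(BJ)/def2-SVP in the gas phase, unless something else is named, and a barrier is counted from the minimum at the reactant end of the path.

Now along the path from the reactant end. C1-C3 is the bond to watch. C1-C3 reaches half of its change at 48% of the stretch of the path in which the bonds change. And the transition state? The transition state comes at 53% of that stretch. Judged by how far the bond changes have come, the transition state is central. As for the stages, along the path the bonds change in one stage.

The gap between C1 and C3 is the thing to look at next, along with the height of the profile. At 51% of the stretch of the path in which the bonds change the electronic energy at B3LYP-D3(BJ)/def2-SVP in the gas phase is 33.2 kcal/mol above the minimum at the reactant end of the path, with C1-C3 at 2.08 Å (bond order 0.44). The calculation gives the step a barrier in electronic energy above the minimum at the reactant end of the path at B3LYP-D3(BJ)/def2-SVP in the gas phase that comes to 33.2 kcal/mol, next to a barrier in electronic energy above the minimum at the reactant end of the path at ωB97M-V/def2-TZVP//B3LYP-D3(BJ)/def2-SVP in the gas phase that comes to 36.9 kcal/mol.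

Next to look at: the same pair of atoms, C1 and C3, at the other edge of the stretch. At 99% of the stretch of the path in which the bonds change the electronic energy at B3LYP-D3(BJ)/def2-SVP in the gas phase is 16.9 kcal/mol above the minimum at the reactant end of the path, with C1-C3 at 2.49 Å (bond order 0.10). The point at 99% of that stretch is not the path's end: its energy stands 26.1 kcal/mol above the minimum at the product end of the path. The step comes out with a -9.2 kcal/mol reaction energy in electronic energy between the minima at the two ends of the path at B3LYP-D3(BJ)/def2-SVP in the gas phase.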